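Which bonds have to be made and broken in `C[N-:2][N+:1]#[C:6]C(F)(F)F.CC(=O)[C:9](C)=[CH2:8]>>CC(=O)[C@@:9]1(C)[C:6](C(F)(F)F)=[N:1][N:2](C)[CH2:8]1`?

The step drawn here, read from left to right, is a 1,3-dipolar cycloaddition of a nitrile imine to an alkene.

Two bonds are new on the product side: C6-C9 and N2-C8. None is gone outright. C6-N1, a triple bond on the left, drops to a double bond, and C9-C8 drops to a single bond.

What are the two molecules on the left? The nitrile imine `C[N-:2][N+:1]#[C:6]C(F)(F)F` is a chain of C6, N1 and N2, with a formal positive charge on N1 and a formal negative charge on N2. The alkene `[CH2:8]=[C:9](C)C(C)=O` has its double bond between C9 and C8.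

What sits at C6, N2, C9 and C8? C6 carries a trifluoromethyl group and N2 a methyl group. C9 carries a methyl group and an acetyl group, whose carbonyl carbon is bonded directly to C9. C8 is a methylene end with two hydrogens.

What stands on the right? The product `CC(=O)[C@:9]1(C)[CH2:8][N:2](C)[N:1]=[C:6]1C(F)(F)F` is one molecule with a ring of five atoms: C9, C6, N1, N2 and C8. Three of these come from the nitrile imine and two from the alkene. The product carries no formal charges, and C9 is drawn with a defined configuration.

Reaction energies are differences between the separate, relaxed molecules of the two sides; only the level of the energy changes: the geometries are those of B3LYP-D3(BJ)/def2-SVP; the comparison is of electronic energies in the gas phase.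

For this step the calculation gives a reaction energy of -67.3 kcal/mol at B3LYP-D3(BJ)/def2-SVP and of -70.2 kcal/mol at ωB97M-V/def2-TZVP: the reaction energy shifts by -2.9 kcal/mol.

Over 323 counted steps of this class, the shift has its median at -5.1 kcal/mol; -6.4 kcal/mol to -2.9 kcal/mol holds eight of ten; this step, one of those counted, lies at the upper end of that span.

On a further step of the class, take 5.1 kcal/mol off its reaction energy at B3LYP-D3(BJ)/def2-SVP to estimate the one at ωB97M-V/def2-TZVP; the margin is 2.2 kcal/mol, as far as that span reaches from the median; that margin is on the change of level alone.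

Worked on this step, -67.3 kcal/mol less 5.1 kcal/mol makes -72.4 kcal/mol; the calculation at ωB97M-V/def2-TZVP has -70.2 kcal/mol, a gap of 2.2 kcal/mol, inside the margin.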